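The case discussed here sets two rearrangements of a single molecule side by side, the first reaction being `CC(=O)[CH2:4][N+:2]#[C-:8]>>CC(=O)[CH:4]1[CH:8]=[N:2]1` and the second reaction `C=N[C:11](=[CH2:10])[C:12](C)(N)[OH:3]>>C=N[C:11]1([OH:3])[CH2:10][C:12]1(C)N`. The two share no molecule. Each closes a ring of three atoms in an open chain, and in each an atom or group moves from one carbon to another while the ring closes. What moves, and which atoms make up the ring, can be read off the drawings one reaction at a time.

The first reaction starts from `CC(=O)[CH2:4][N+:2]#[C-:8]`, a ketone whose acetyl group is attached to C4. C4 is a methylene carbon. It carries H4 and one further hydrogen, and its remaining substituent is an isocyano group, bound through N2 and ending in C8. In the drawing N2 bears a formal positive charge and C8 a formal negative one, and a triple bond joins them. Two bonds form and one breaks. C4-H4 breaks and C8-H4 forms, which takes the hydrogen from the methylene carbon to the terminal carbon of the isocyano group. C4-C8 forms, and with the bond from C4 to N2 that the reactant already has, a ring is closed. The link between N2 and C8, drawn triple in the reactant, is drawn double in the product `CC(=O)[CH:4]1[CH:8]=[N:2]1`. That product is a ring of three atoms, C4, C8 and N2, with a carbon-nitrogen double bond inside it. The acetyl group is still on C4, and the formal charges of the starting material are gone. At the transition state three of the four named atoms form a ring, and a bond that changes lies outside it. How high is the barrier, and what becomes of it from one kind of energy to the next?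

The level is ωB97M-V/def2-TZVP on geometries from B3LYP-D3(BJ)/def2-SVP in the gas phase throughout; each barrier is counted from the minimum at the reactant end of the path. Temperature 298.15 K; zero-point and thermal terms from the frequencies at B3LYP-D3(BJ)/def2-SVP. The barrier of the first reaction, kind by kind, in kcal/mol: 61.7 (electronic energy), 58.9 (with zero-point energy), 58.5 (enthalpy), 59.9 (free energy, harmonic, 1 atm), 59.4 (free energy, low modes after Grimme, 1 M).

The second reaction starts from `C=N[C:11](=[CH2:10])[C:12](C)(N)[OH:3]`. Here C11 is the centre of the chain. It is doubly bonded to the methylene carbon C10, singly bonded to the nitrogen of a methylene imine group, and singly bonded to C12. C12 is a saturated carbon with a methyl group, an amino group and the hydroxyl group O3. Again two bonds form and one breaks, and every one of them joins heavy atoms. C12-O3 breaks and C11-O3 forms, which shifts the whole hydroxyl group to the neighbouring carbon. C12-C10 forms, and C11-C10 drops to a single bond. The product `C=N[C:11]1([OH:3])[CH2:10][C:12]1(C)N` is a cyclopropane made of C11, C10 and C12. C11 now holds the hydroxyl group beside the imine nitrogen, while C12 keeps its methyl and amino groups. The imine double bond at the chain end is drawn unchanged. At the transition state the reacting atoms form a ring of four atoms.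

From electronic energy to free energy, the second reaction's barrier in kcal/mol reads 60.9, 57.7 (zero-point energy added), 58.0 (enthalpy), 57.5 (free energy, harmonic, 1 atm), 57.5 (free energy, low modes after Grimme, 1 M).

In what do the two differ, and in what are they alike? On the points this comparison looks at, one or more of the bonds that form or break in the first reaction end at a hydrogen atom, in the second reaction none does; both start from one molecule and end as one. The drawings show much else that differs. The ring of the first reaction contains a nitrogen and a double bond, while that of the second reaction is all carbon and saturated. The first reaction begins with formal charges and ends with none, and the second reaction has none on either side. The substituents are a ketone in one case and an imine, an amine and an alcohol in the other.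

What does the zero-point energy do to each barrier? In the calculation, adding zero-point energy moves the first reaction's barrier by -2.8 kcal/mol and the second's by -3.2 kcal/mol: about the same step in both. For the next change of kind, from enthalpy to free energy (harmonic, 1 atm) the first reaction's barrier shifts by +1.4 kcal/mol and the second reaction's by -0.5 kcal/mol; 1.9 kcal/mol lies between the two steps, and the higher one is the first reaction's. Where does each zero-point step stand among computed reactions of its own sort? For the migration of hydrogen, -2.8 kcal/mol is the first reaction's zero-point step; the 2,900 computed reactions from one molecule with a hydrogen among the atoms whose bonds form or break have a median of -3.7 kcal/mol, with the first tenth at -5.5 kcal/mol and the last at -2.6 kcal/mol: it lies between the two tenths. For the migration of hydroxyl, among the 4,051 computed reactions from one molecule with no hydrogen among the atoms whose bonds form or break the zero-point step has a median of -1.8 kcal/mol and its first and last tenth at -3.3 kcal/mol and -0.8 kcal/mol: the second reaction's, -3.2 kcal/mol, lies between these two tenths. The final entry of each series also changes the standard state.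

A move of the standard state from 1 atm to 1 M changes neither free-energy barrier: one species goes in and one saddle point comes out in each reaction.

With all five kinds of energy in view, the two barriers, within 1.0 kcal/mol of each other in electronic energy, lie 1.9 kcal/mol apart in free energy (low modes after Grimme, 1 M), the first reaction's the higher. As to what pairs like this one show at large, in 81 of 100 pairs of this kind the zero-point step is the lower where a hydrogen is among the atoms whose bonds form or break; in this pair the two steps are about the same.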